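The substrate `C1N(CCC(C1)[c:3]1c2c(cc(cc2)C)n(-c2ccc(F)cc2)[cH:5]1)CCNC(=O)NC(C)C` carries one hydrogen on C5, and C5 is bonded to the ring nitrogen, which bears the fluorophenyl group; its neighbour C3 bears a piperidine ring and is bonded to a carbon of the fused benzene ring. The partner is the methyl radical `[CH3:1]`, and the product is `c1(ccc(cc1)F)N1c2c(ccc(C)c2)[C:3](C2CCN(CCNC(=O)NC(C)C)CC2)[C@H:5]1[CH3:1]`. In kind, the step is an addition of a small carbon radical to a ring carbon of a five-membered aromatic ring. One bond forms, C5-C1, and C3-C5 turns into a single bond.

The forecaster reasoned that neither neighbouring group should get in the way of the small radical. It argued that a new sigma bond in place of a pi bond should make the step pay; it expected the lost delocalisation in the pyrrole ring to offset some of that gain. Stabilisation of the benzylic radical at C3 should make up for part of that. The forecaster assumed a methyl radical close to neutral in polarity, so it expected no real help from polar effects. The forecaster concluded that the barrier should resemble that of methyl addition to a simple alkene. The forecaster pictured an early transition state, given a clearly exothermic step.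

The optimised transition state has C5-C1 measuring 2.22 Å at the transition state. The guess of 2.31 Å for C5-C1 turned out 0.09 Å too long. The product side has C5-C1 measuring 1.53 Å at the path's product end. For the ring bond, the calculation places C3-C5 measuring 1.36 Å at the path's reactant end, C3-C5 measuring 1.39 Å at the transition state and C3-C5 measuring 1.51 Å at the end of the path.

How high is the barrier? Both geometries and energies stem from a neural network potential named OrbMol v2. Barriers count from the isolated molecules, in gas-phase electronic energy. The addition has a 6.7 kcal/mol barrier. The blind guess of 7.0 kcal/mol for the barrier turned out 0.3 kcal/mol too high. The step as a whole carries a -25.7 kcal/mol reaction energy between the separate, relaxed molecules of both sides. The path started from one starting conformer. The potential approximates ωB97M-V/def2-TZVPD. A fit to DFT on steps of this kind raised the energy of the separated reactants by four tenths of a kcal/mol.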